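The forecaster could see the two drawn structures, the list of bonds that change, the method and the medium; it could see no energy, no length and no bond order from the calculation. The reactant `N[C:4](=[O:8])[N:1]=[C:2]=[CH2:3]` is an open chain in which N1 links the carbonyl carbon C4 to the cumulated carbons C2 and C3. C4 also bears an amino group and the oxygen O8. In the product `N[C:4]1=[N+:1]=[C-:2][CH2:3][O:8]1` the atoms C4, N1, C2, C3 and O8 make up a five-membered ring. It is drawn with a positive formal charge on N1 and a negative one on C2. The only new bond is C3-O8, which forms between the carbonyl oxygen and the methylene end of the chain. No bond of the drawing breaks.

The forecaster reasoned that O8 would act as the attacking end, enriched by the amino group on C4. It mistakenly thought that the methylene terminus would be the place a nucleophile picks; in a ketenimine like this one, that place is the central carbon, C2. The forecaster pictured the closure as geometrically awkward, since the oxygen would have to reach the end of a linear cumulene and bend it strongly. The charged small ring of the product was expected to be poorly stabilised, so the closure should cost a great deal of energy. From that the forecaster inferred a saddle point that should look like the product, with the new bond already fairly short and the charge separation largely developed. The barrier was expected to carry both the energy cost of the reaction and the loss of conjugation in the cumulene and in the amide, and the forecaster thought that the enriched oxygen would offset little of it.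

The geometry comes first. At the saddle point the reacting atoms form a ring of five atoms, and the optimised structure has C3-O8 at 1.74 Å at the transition state. On this distance, the forecast of 1.87 Å for C3-O8 came out 0.13 Å too long, which counts as a hit. For reference, the closed ring has C3-O8 at 1.50 Å at the product end of the path.

The next question is how far the bonding has shifted; here bond orders are Wiberg bond orders in the IAO basis and charges are IAO charges, at B3LYP-D3(BJ)/def2-SVP. The new bond shows a C3-O8 bond order of 0.55 at the transition state, and C3-O8 has covered 67% of the way to its product bond order. Around the ring stand a C3-C2 bond order of 1.37, an N1-C2 bond order of 1.67 and a C4-O8 bond order of 1.37. The remaining ring bond has a C4-N1 bond order of 1.15. As to the course of the path, the path has a single stage. Concerning the position of the saddle point along it, the blind forecast that the transition state would be late holds: this is a late transition state.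

Energies remain, and a convention is needed: unless something else is named, an energy here is an electronic energy at ωB97M-V/def2-TZVP on geometries from B3LYP-D3(BJ)/def2-SVP in the gas phase, and a barrier is counted from the minimum at the reactant end of the path. Between its two ends the path has a 35.7 kcal/mol reaction energy in electronic energy between the minima at the two ends of the path at ωB97M-V/def2-TZVP//B3LYP-D3(BJ)/def2-SVP in the gas phase. The calculation gives a 40.2 kcal/mol barrier in electronic energy above the minimum at the reactant end of the path at ωB97M-V/def2-TZVP//B3LYP-D3(BJ)/def2-SVP in the gas phase. The blind forecast of 44.0 kcal/mol for the barrier in electronic energy above the minimum at the reactant end of the path at ωB97M-V/def2-TZVP//B3LYP-D3(BJ)/def2-SVP in the gas phase came out 3.8 kcal/mol too high.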